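Bonds to make, starting from the dipole `C[C:2]#[N+:8][S-:1]` and its partner `C[N:7]=[CH2:5]`: the dipole reacts at its two ends, C2 and S1, and the partner at C5 and N7, and each end has to pair with one end of the other molecule. Note to self: that gives two ways to pair them. One way makes C2-N7 and S1-C5, and this is the carbon to dipole sulfur path, `C[C:2]#[N+:8][S-:1].C[N:7]=[CH2:5]>>C[C:2]1=[N:8][S:1][CH2:5][N:7]1C`. The other way makes C2-C5 and S1-N7, drawn as `C[C:2]#[N+:8][S-:1].C[N:7]=[CH2:5]>>C[C:2]1=[N:8][S:1][N:7](C)[CH2:5]1`. The carbon to dipole carbon path: this way round is one of two ways in which these two partners could add; calculation alone does not settle which way such partners take in an experiment.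

The drawing has two bonds to make on each path and none to break. C2-N8 is drawn triple in the dipole and double in both rings, and N7-C5 drops to a single bond. N8 carries the formal plus charge and S1 the formal minus; the rings show neither. Both products, `C[C:2]1=[N:8][S:1][CH2:5][N:7]1C` and `C[C:2]1=[N:8][S:1][N:7](C)[CH2:5]1`, are five-membered rings. In `C[C:2]1=[N:8][S:1][CH2:5][N:7]1C` the ring runs C2, N8, S1, C5, N7 and closes on C2, with C5 a methylene between S1 and N7. In `C[C:2]1=[N:8][S:1][N:7](C)[CH2:5]1` it runs C2, N8, S1, N7, C5, with that methylene bound to C2 and the methyl-bearing N7 bound to S1. The methyl group on C2 and the one on N7 stay put on both paths.

Open questions: how far have the new bonds come at each saddle point, how high is each barrier, and in what do the two saddle points differ?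

Start with the sulfur-to-carbon pairing. How far apart are the reacting ends at the top of the path? The optimised structure has C2-N7 at 2.10 Å and S1-C5 at 2.81 Å at the transition state of the carbon to dipole sulfur path. Distances alone leave the progress of the bonds open, and a definition is needed for that. By bond order is meant the Wiberg bond order in the IAO basis, at B3LYP-D3(BJ)/def2-SVP. With that in hand, on average the two forming bonds stand at 23% of their change in bond order at the transition state of the carbon to dipole sulfur path. Is one new bond out in front here? At the transition state of the carbon to dipole sulfur path, C2-N7 and S1-C5 are about equally far along, with a synchronicity of 0.94 at the transition state of the carbon to dipole sulfur path.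

Now the other pairing. Its saddle point has C2-C5 at 2.08 Å and S1-N7 at 2.63 Å at the transition state of the carbon to dipole carbon path. Here on average the two forming bonds stand at 34% of their change in bond order, and the optimised structure comes with a synchronicity of 0.87 at the transition state of the carbon to dipole carbon path. Where do the two saddle points stand along their paths? The transition state is early in both paths.

Next, the heights, and a note on the convention for everything below. The setting, unless another is named: electronic energy, ωB97M-V/def2-TZVP//B3LYP-D3(BJ)/def2-SVP, the gas phase; a barrier is measured from the separated molecules. As the calculation gives it, going from the carbon to dipole sulfur path to the carbon to dipole carbon path raises the barrier in electronic energy above the separated molecules at ωB97M-V/def2-TZVP//B3LYP-D3(BJ)/def2-SVP in the gas phase by 13.6 kcal/mol, from 3.4 kcal/mol to 17.0 kcal/mol. On the verdict, the carbon to dipole sulfur path is favoured over the carbon to dipole carbon path, of the paths computed. Beside that stands a second pair of barriers: the barrier in electronic energy above the separated molecules at B3LYP-D3(BJ)/def2-SVP in the gas phase on the carbon to dipole carbon path, 11.2 kcal/mol, is higher than that on the carbon to dipole sulfur path, -0.3 kcal/mol. And the two rings once closed? In the calculation, the reaction energy in electronic energy between the separate, relaxed molecules of the two sides at ωB97M-V/def2-TZVP//B3LYP-D3(BJ)/def2-SVP in the gas phase on the carbon to dipole carbon path, -38.0 kcal/mol, is higher than that on the carbon to dipole sulfur path, -48.3 kcal/mol.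

Back to the saddle points, one question at a time. How evenly do the two new bonds grow on each path? The synchronicity at the transition state of the carbon to dipole carbon path, 0.87, is smaller than that at the transition state of the carbon to dipole sulfur path, 0.94. How far has each pair come on average? The mean share of their change in bond order that the two forming bonds have made at the transition state of the carbon to dipole carbon path, 34%, is larger than that at the transition state of the carbon to dipole sulfur path, 23%. Does the progress of the forming bonds at the transition state go along with the barrier here? In this pair the lower barrier in electronic energy above the separated molecules at ωB97M-V/def2-TZVP//B3LYP-D3(BJ)/def2-SVP in the gas phase goes with the smaller mean share of their change in bond order that the two forming bonds have made at the transition state.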